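Look at the two molecules as drawn, and look at what sits on the reacting atoms. In `CCC=[C:5]=[O:9]`, C5 is double-bonded to O9 and to a carbon that carries an ethyl group. In `O=[C:2]=[CH:8]F`, C2 is double-bonded to an oxygen and to C8, and C8 carries a fluorine and a hydrogen. Now write the step out with its labels: `CCC=[C:5]=[O:9].O=[C:2]=[CH:8]F>>CC/C=[C:5]1\[O:9][C:2](=O)[C@@H:8]1F`. What must happen? A new bond forms at C8-C5. A new bond forms at C2-O9. C8-C2 drops to a single bond. C5-O9 drops to a single bond. Count the atoms C5, O9, C2 and C8 in the product and you have a four-membered ring, with the fluorine on C8, a carbonyl oxygen on C2 and the ethyl-bearing carbon doubly bonded to C5.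

The step drawn here, read from left to right, is a [2+2] cycloaddition of two ketenes to a 4-alkylidene beta-lactone (the diketene type).

Where do the structures of the calculation come from? The saddle point and the minima on both sides were optimised at B3LYP-D3(BJ)/def2-SVP, and every other level is a single point on those geometries. So you can ask two questions. How high is the barrier at each level? And how far does that number differ from one level to the next? One convention comes before any energy: what follows is electronic energy at B3LYP-D3(BJ)/def2-SVP in the gas phase wherever nothing else is named, with each barrier counted from the separated molecules.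

Take the shifts one level at a time, one functional name and then the other. First, in electronic energy in the gas phase, the change from B3LYP-D3(BJ)/def2-SVP to B3LYP/6-31G(d)//B3LYP-D3(BJ)/def2-SVP raises the barrier, counted from the separated molecules, by 2.3 kcal/mol. Second, in electronic energy in the gas phase, the change from B3LYP-D3(BJ)/def2-SVP to B3LYP-D3(BJ)/def2-TZVP//B3LYP-D3(BJ)/def2-SVP raises the barrier, counted from the separated molecules, by 1.4 kcal/mol. Turning to the remaining functional name, in electronic energy in the gas phase, the change from B3LYP-D3(BJ)/def2-SVP to ωB97X-D/6-311+G(d,p)//B3LYP-D3(BJ)/def2-SVP raises the barrier, counted from the separated molecules, by 3.1 kcal/mol. Last, in electronic energy in the gas phase, the change from B3LYP-D3(BJ)/def2-SVP to ωB97X-D/def2-SVP//B3LYP-D3(BJ)/def2-SVP raises the barrier, counted from the separated molecules, by 2.5 kcal/mol.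

And the barriers themselves? Keeping the structures of the saddle point and of the minima on both sides as B3LYP-D3(BJ)/def2-SVP gave them, the barrier in electronic energy above the separated molecules in the gas phase is 12.6 kcal/mol at B3LYP-D3(BJ)/def2-SVP, 14.8 kcal/mol at B3LYP/6-31G(d), 14.0 kcal/mol at B3LYP-D3(BJ)/def2-TZVP, 15.7 kcal/mol at ωB97X-D/6-311+G(d,p) and 15.0 kcal/mol at ωB97X-D/def2-SVP.

Now the reaction energies, starting from the geometry's own level and keeping the same order. The calculation places the step at a -40.4 kcal/mol reaction energy in electronic energy between the separate, relaxed molecules of the two sides at B3LYP-D3(BJ)/def2-SVP in the gas phase. Next in line stands a -39.0 kcal/mol reaction energy in electronic energy between the separate, relaxed molecules of the two sides at B3LYP/6-31G(d)//B3LYP-D3(BJ)/def2-SVP in the gas phase. After that you meet a -34.7 kcal/mol reaction energy in electronic energy between the separate, relaxed molecules of the two sides at B3LYP-D3(BJ)/def2-TZVP//B3LYP-D3(BJ)/def2-SVP in the gas phase. Then comes a -39.7 kcal/mol reaction energy in electronic energy between the separate, relaxed molecules of the two sides at ωB97X-D/6-311+G(d,p)//B3LYP-D3(BJ)/def2-SVP in the gas phase. The series ends with a -45.3 kcal/mol reaction energy in electronic energy between the separate, relaxed molecules of the two sides at ωB97X-D/def2-SVP//B3LYP-D3(BJ)/def2-SVP in the gas phase.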